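How high is the barrier of `[CH:6]#[N+:8][NH-:3].C/[CH:9]=[CH:7]/C1OCCO1>>C[C@@H:9]1[NH:3][N:8]=[CH:6][C@H:7]1C1OCCO1`, how long are the two forming bonds at the transition state, and what does that transition state look like?

At first sight the forecaster thought that the dipole would be reactive and that the alkene would be a reasonable dipolarophile. As drawn, from left to right, this step is a 1,3-dipolar cycloaddition of a nitrile imine to an alkene. For the atoms, partner A is `[CH:6]#[N+:8][NH-:3]`, which bears N3, C6 and N8, and partner B is `C/[CH:9]=[CH:7]/C1OCCO1`, which bears C7 and C9. C7 carries the cyclic acetal and C9 carries the methyl group. Two bonds form, C6-C7 and N3-C9. C9, N3, N8, C6 and C7 make up the five-membered ring of the product. C7-C9 drops to a single bond, and C6-N8 drops from a triple to a double bond.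

From that reactivity the forecaster inferred the height of the barrier above the complex of the two partners. The forecaster reasoned that the bond between the two carbons C6 and C7 would have good overlap and the stronger frontier interaction. It expected C6-C7 to be the shorter bond at the transition state and N3-C9 to be the longer one. The methyl group on C9 should add a little resistance at that end. The forecaster reasoned that two new sigma bonds replacing pi bonds would make the step strongly exothermic. That should place the transition state early, with both forming bonds still long.

Energies come next, and unless the sentence names something else, read every energy as electronic energy at ωB97M-V/def2-TZVP on geometries from B3LYP-D3(BJ)/def2-SVP in the gas phase and every barrier as measured from the complex of the two partners. The first energy question is what reshaping the partners costs: the 11.5 kcal/mol of electronic energy to distort partner A, the 5.3 kcal/mol of electronic energy to distort partner B and the electronic interaction energy of -13.2 kcal/mol between them add up to the barrier of 3.6 kcal/mol in electronic energy above the separated molecules at B3LYP-D3(BJ)/def2-SVP in the gas phase. The electronic distortion energy of partner B at B3LYP-D3(BJ)/def2-SVP in the gas phase, 5.3 kcal/mol, is smaller than that of partner A, 11.5 kcal/mol. The step has a barrier that comes to 13.1 kcal/mol in electronic energy above the complex of the two partners at ωB97M-V/def2-TZVP//B3LYP-D3(BJ)/def2-SVP in the gas phase. The blind forecast of 12.5 kcal/mol for the barrier in electronic energy above the complex of the two partners at ωB97M-V/def2-TZVP//B3LYP-D3(BJ)/def2-SVP in the gas phase came out 0.6 kcal/mol too low, which counts as a hit. The whole step comes with a reaction energy of -63.6 kcal/mol in electronic energy between the minima at the two ends of the path at ωB97M-V/def2-TZVP//B3LYP-D3(BJ)/def2-SVP in the gas phase.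

Now the geometry. The ring of the product has a C6-C7 distance of 1.51 Å at the product end of the path and an N3-C9 distance of 1.48 Å. The saddle point has a C6-C7 distance of 2.30 Å at the transition state. The forecast of 2.20 Å for C6-C7 came out 0.10 Å too short, which counts as a hit. For the other forming bond the optimised structure has an N3-C9 distance of 2.43 Å. The forecast of 2.45 Å for N3-C9 came out 0.02 Å too long, which counts as a hit. The motion across the saddle comes with a single imaginary frequency of 362i cm-1. Of the stretching of the two forming bonds in the imaginary mode, C6-C7 makes up 65%, and of the stretching of the two forming bonds in the imaginary mode, N3-C9 makes up 35%.

The last question is the look of this structure, and here charges are IAO charges and bond orders are Wiberg bond orders in the IAO basis, at B3LYP-D3(BJ)/def2-SVP. The forming bonds show a C6-C7 bond order of 0.25 at the transition state and an N3-C9 bond order of 0.22. The bonds of the two starting molecules show a C6-N8 bond order of 2.13, a C7-C9 bond order of 1.63 and an N8-N3 bond order of 1.46. Along the path the bonds change in one stage. C6-C7 stands at 26% of its change in bond order at the transition state, and N3-C9 stands at 22% of its change in bond order. The two forming bonds have made 24% of their change in bond order on average. The blind forecast that the transition state would be early holds: this is an early transition state.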